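`N[N:2]1CO[CH2:5][O:9][CH2:7]1`

An amino group sits on N2, and methylene carbons sit on either side of O9, in the reaction drawn as `N[N:2]1CO[CH2:5][O:9][CH2:7]1>>N[N:2]1CO[CH2:5]1.[O:9]=[CH2:7]`. A carbon-nitrogen bond forms, a carbon-nitrogen bond breaks, a carbon-oxygen bond breaks and a carbon-oxygen single bond becomes a double bond: this pattern the step shares with the other members of its class, steps that start from one molecule, all from two public data sets, all recomputed alike. Membership goes by the changing bonds and by which of them share an atom, not by what else the molecule bears; the largest member has 10 non-hydrogen atoms.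

What is the reactant? `N[N:2]1CO[CH2:5][O:9][CH2:7]1` is a saturated ring of six atoms: N2, an unlabelled methylene carbon, an unlabelled ring oxygen, C5, O9 and C7.

What stands at each reacting atom? N2 bears the amino group, C7 and the unlabelled methylene carbon. C5 is a methylene carbon between the unlabelled ring oxygen and O9. C7 is a methylene carbon between O9 and N2. O9 is bonded to C5 and C7.

Which bonds change? C5-O9 breaks and C7-N2 breaks, and the new bond C5-N2 forms. C7-O9 rises to a double bond. At the saddle point, N2, C5, O9 and C7 make up a ring of four atoms.

What comes out? The new bond closes a ring of four atoms in `N[N:2]1CO[CH2:5]1`, where C5 now bears N2 in place of O9. Beside it stands formaldehyde, `[CH2:7]=[O:9]`, with O9 doubly bonded to C7.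

Counted from the minimum at the reactant end of the path: electronic energies, gas phase, geometries from B3LYP-D3(BJ)/def2-SVP throughout. This step's barrier reads 80.7 kcal/mol at B3LYP-D3(BJ)/def2-SVP and 83.8 kcal/mol at ωB97M-V/def2-TZVP, a move by +3.1 kcal/mol. Over 128 steps of the class, computed alike, that change has a median of +1.0 kcal/mol; its middle eight tenths run from -1.4 kcal/mol to +4.9 kcal/mol: this step lies inside that span. A median move of +1.0 kcal/mol against an allowance of 3.9 kcal/mol: on a next step of this class computed alike the median settles little; the barrier at B3LYP-D3(BJ)/def2-SVP with the median added came within that allowance of the barrier at ωB97M-V/def2-TZVP in eight of ten or more of these steps. This step's own barriers, 80.7 kcal/mol at B3LYP-D3(BJ)/def2-SVP and 83.8 kcal/mol at ωB97M-V/def2-TZVP, differ by 3.1 kcal/mol; with the median added the sum reads 81.7 kcal/mol and misses by 2.1 kcal/mol: within the allowance. The 128 steps counted include this step.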